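`COC(=O)[C:8]#[N+:4][N-:7]C.C[C:3]#[CH:6]`

Start with the ring of atoms in which the bonds change: at the saddle point of this step, the reacting atoms C8, N4, N7, C6 and C3 form a ring of five. Which molecules bring those atoms? You can read them off the reaction as drawn: `COC(=O)[C:8]#[N+:4][N-:7]C.C[C:3]#[CH:6]>>COC(=O)[c:8]1[n:4][n:7](C)[cH:6][c:3]1C`. As drawn, from left to right, this step is a 1,3-dipolar cycloaddition of a nitrile imine to an alkyne.

Now take the left side atom by atom. What does the first molecule carry? Read along its chain and you meet a methyl ester group, then C8, then N4, then N7, then a methyl group. C8 and N4 are joined by a triple bond as drawn. N4 bears a formal positive charge, and N7 bears a formal negative charge. The reacting chain therefore has C8 at one end, with the ester group on it, and N7 at the other, with its methyl group on it. N4, between them, bears no group at all.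

And the second molecule? It is the alkyne, a chain of three carbons: a methyl group, then C3, then C6, with a triple bond C3-C6 and a hydrogen on C6. C3 is thus the methyl-bearing carbon of the triple bond, and C6 is the terminal one.

Which bonds form? Two of them, C8-C3 and N7-C6. You can see what that does to the substituents: the ester-bearing carbon C8 joins the methyl-bearing carbon C3, and the methyl-bearing nitrogen N7 joins the hydrogen-bearing carbon C6. Nothing breaks as drawn, since every atom keeps the partners it came with. C8-N4 and C3-C6, triple on the left, stand as ring bonds on the right, and the two formal charges are gone.

What do you have on the right, then? A neutral ring of five atoms with two neighbouring nitrogens. Walk round it and you pass C8 with the ester group, N4 with no substituent, N7 with its methyl group, C6 with its hydrogen, and C3 with its methyl group, which brings you back to C8. The ester group and the carbon-bound methyl group end up on neighbouring ring atoms.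

Energies are electronic, at B3LYP-D3(BJ)/def2-SVP in the gas phase, counted from the complex of the two partners; how far a bond has come means the share made of its change in Wiberg bond order between the path's two ends. This step's barrier is 11.3 kcal/mol and its reaction energy -106.9 kcal/mol. The saddle point has C8-C3 at 2.34 Å (bond order 0.22) and N7-C6 at 2.41 Å (bond order 0.19). The 149 steps of its class, computed alike, have a median of 15% for how far the two forming bonds have come at the saddle point, and eight of ten lie between 13% and 17%; here it is 16% on the mean: this step lies at the upper edge of that span, within a point of its end. These steps split at their median reaction energy, -107.9 kcal/mol: the more downhill half has its saddle points at a median of 14%, the other half at 16%: 2 points apart, the more downhill half the less far along, but step by step the tie is weak (a correlation of +0.44 between reaction energy and progress; under +0.50): in this class the two halves do not part clearly; this step is of the less downhill half. Beside two other classes computed alike, from the most downhill on, each with its median reaction energy and the median of how far the bonds have come at its saddle points: this step's own class, 149 steps: -107.9 kcal/mol, 15%; 90 steps of the kind a [3,3]-sigmatropic rearrangement of an allylic imidate to an amide (the Overman type): -19.1 kcal/mol, 45%; 67 steps of the kind a [1,7]-sigmatropic hydrogen shift: -3.7 kcal/mol, 49%. Eight of ten or more of the steps of this step's class keep within 2 points of its median; allow for as much on a next step of the class.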